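Begin with me at the reactant end of the path, before any bond has started to change. Read the step as drawn: `C/[N+:3]([CH2-:9])=[CH:4]/C#N.COC[CH:8]=[CH2:6]>>COC[C@H:8]1[CH2:9][N:3](C)[C@@H:4](C#N)[CH2:6]1`. The step drawn here, read from left to right, is a 1,3-dipolar cycloaddition of an azomethine ylide to an alkene.

What do you have on the left? Take the first molecule, `C/[N+:3]([CH2-:9])=[CH:4]/C#N`. Its centre is N3, which carries a formal positive charge and a methyl group. N3 has two further carbon neighbours. One is C9, a methylene end with a formal negative charge. The other is C4, joined to N3 by a double bond as drawn, and C4 carries one hydrogen and a cyano group. So the two carbon ends of this molecule bear different things: C9 has two hydrogens, C4 has the cyano group.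

And the second molecule, `COC[CH:8]=[CH2:6]`? It is an alkene with a terminal methylene carbon, C6, double-bonded to C8. C6 carries two hydrogens and nothing else. C8 carries one hydrogen and a methoxymethyl group, that is, a methylene carbon bonded to an oxygen that bears a methyl group.

Which bonds must form? Two. C4-C6 forms between the carbon with the cyano group and the unsubstituted end of the alkene. C9-C8 forms between the methylene end of the ylide and the alkene carbon with the methoxymethyl group. And the alkene itself? C6-C8 drops to a single bond. No atom leaves, and every atom on the left stands again on the right.

What do you get on the right? You get `COC[C@H:8]1[CH2:9][N:3](C)[C@@H:4](C#N)[CH2:6]1`, a ring of five atoms: N3, C4, C6, C8 and C9. Walk round it. N3 keeps its methyl group and now has single bonds alone, and the formal charges of the left side are gone. C4 keeps its cyano group and its hydrogen. C6 is a ring methylene standing between the two substituted carbons. C8 keeps the methoxymethyl group, and C9 is a ring methylene that leads back to N3. Both C4 and C8 are drawn as stereocentres.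

You have both ends of the path in front of you now. How far along it does the saddle point of this step lie?

Energies are electronic, at B3LYP-D3(BJ)/def2-SVP in the gas phase, counted from the complex of the two partners; how far a bond has come means the share made of its change in Wiberg bond order between the path's two ends. The barrier comes to 7.2 kcal/mol, the reaction energy to -45.4 kcal/mol. The saddle point has C4-C6 at 2.49 Å (bond order 0.25) and C9-C8 at 2.31 Å (bond order 0.31). There the two forming bonds have come 28% of their way on the mean; in its class, 258 steps computed alike, the median is 27% and eight of ten lie between 20% and 30%: this step lies inside that span. Up to a reaction energy of -43.0 kcal/mol, their median, these steps make up the more downhill half, with saddle points at a median of 26%; the other half at 27%: within a point of each other: in this class the two halves do not part; this step is of the more downhill half. The 87 classes computed alike, cut in three by their median reaction energies: in the most downhill third (-107.9 kcal/mol to -31.5 kcal/mol) the classes' saddle points lie at a median of 27%, in the middle third at 39%, in the third at the uphill end (-9.5 kcal/mol to +39.7 kcal/mol) at 51%; this step's class, at -43.0 kcal/mol, is of the first third; for related steps textbooks know this direction, the more downhill the earlier the saddle point, as the Hammond postulate. Eight of ten or more of the steps of this step's class keep within 7 points of its median; allow for as much on a next step of the class. For steps of this kind the more reliable ωB97M-V/def2-TZVP puts the reaction energy about 9 kcal/mol lower than B3LYP-D3(BJ)/def2-SVP does, which would make it about -54 kcal/mol for this step. At ωB97M-V/def2-TZVP the median reaction energy for this step's class would be about -52 kcal/mol in place of -43.0 kcal/mol.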